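Two bonds have to break in `N#Cc1cccc(-c2cccc([C:9]3=[CH:1][C:3](=[O:10])[C:4](=[O:7])[O:2]3)c2)c1>>N#Cc1cccc(-c2cccc([C:9]([CH:1]=[C:3]=[O:10])=[O:2])c2)c1.[C-:4]#[O+:7]`: O2-C4 and C4-C3. No new bond forms as drawn; everything else is a change of order among atoms that stay bonded.

Left side first. The reactant `N#Cc1cccc(-c2cccc([C:9]3=[CH:1][C:3](=[O:10])[C:4](=[O:7])[O:2]3)c2)c1` holds a ring of five atoms: O2, C4, C3, C1 and C9. C4 carries the carbonyl oxygen O7 and C3 carries the carbonyl oxygen O10, so two carbonyl carbons sit side by side in the ring, and C4 is also bonded to the ring oxygen O2. C1 carries the one ring hydrogen and is double-bonded to C9. C9 bears the aryl substituent: a benzene ring with a second benzene ring at its meta position, and that second ring has a cyano group meta to the link between the two. None of these aryl atoms is labelled, and they are drawn alike on both sides.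

Now the bookkeeping. C4 has exactly two ring bonds, to O2 and to C3, so breaking O2-C4 and C4-C3 sets that carbon free with O7 as carbon monoxide, `[C-:4]#[O+:7]`. C4-O7 is a double bond in the ring and a triple bond in the small product. What remains is `N#Cc1cccc(-c2cccc([C:9](=[O:2])[CH:1]=[C:3]=[O:10])c2)c1`, with the ring opened into the chain O2, C9, C1, C3, O10. O2-C9 rises to a double bond, which makes C9 an aryl ketone carbon. C1-C9 drops to a single bond. C3-C1 rises to a double bond. C3 keeps O10, so C1, C3 and O10 make up the ketene end of the chain.

Energies are electronic, at B3LYP-D3(BJ)/def2-SVP; the barrier is counted from the minimum at the reactant end of the path; each number in a solvent rests on single points at the gas-phase geometries and is set against the gas phase; 0.5 kcal/mol or less counts as about the same. In the calculation this step has a barrier of 28.0 kcal/mol in the gas phase. For acetonitrile, the conductor-like model raises the barrier by 3.7 kcal/mol; SMD raises it by 4.9 kcal/mol. For toluene, the conductor-like model raises the barrier by 2.0 kcal/mol; SMD raises it by 3.1 kcal/mol. Of the two solvents in the conductor-like model, acetonitrile gives the higher barrier, by 1.7 kcal/mol. The charges are IAO charges. The labelled atoms are the five ring atoms O2, C4, C3, C1 and C9 and the carbonyl oxygens O7 and O10 as drawn; the bonds that change at them are O2-C4 and C4-C3, which break, O2-C9 and C3-C1, which each rise to a double bond, C1-C9, which drops to a single bond, and C4-O7, which ends as a triple bond. The labelled atoms bear about as much charge, whatever its sign, at the transition state as at the reactant end of the path. Of every 100 steps computed alike whose labelled atoms bear about as much charge, signs aside, at the transition state, acetonitrile in the conductor-like model lowers the barrier in 46, leaves it about the same in 36 and raises it in 18: this step is one of the 18 with the higher barrier; in SMD acetonitrile raises this step's barrier.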